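Notes to self on this step, starting from the drawing. The reactant is `CC(=O)C(N)(N)CC(=O)O`, with labels `C[C:2](=O)[C:1](N)(N)C[C:7](=O)[OH:9]`. C1 carries two amino groups, the acetyl carbon C2, and a methylene that leads on to the carboxyl carbon C7. C7 bears its own carbonyl oxygen and the hydroxyl oxygen O9. C2 has a methyl group and a carbonyl oxygen.

What has to happen: C1-C2 breaks and C7-O9 breaks, while C1-C7 forms and C2-O9 forms. The acetyl group ends up on O9 as `C[C:2](=O)[OH:9]`, and C1, the methylene and C7 close a three-membered ring, `N[C:1]1(N)C[C:7]1=O`. At the transition state the reacting atoms C1, C2, O9 and C7 make a ring of four atoms.

Before any numbers, the view from the structures alone. The forecaster reasoned that the lone pairs of the two amino groups could support C1 as the acetyl group leaves. It thought that C1 would therefore not need the incoming bond from C7 to let C2 go. The forecaster argued that O9 would be a poor nucleophile while still tied to C7, so it expected the new carbon-oxygen bond to come late and stay long. The forecaster expected a very high barrier, since the small-ring product should make the step costly and four bonds would have to find overlap at once.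

Now the geometry. The optimised saddle point has lengths of 1.78 Å for C1-C7 and 1.72 Å for C2-O9 and 2.52 Å for C1-C2 and 1.55 Å for C7-O9 at the transition state. For reference, the two breaking bonds start from C1-C2 measuring 1.56 Å at the reactant end of the path and C7-O9 measuring 1.34 Å. On the acetyl departure: the blind forecast of 2.10 Å for C1-C2 at the transition state is 0.42 Å shorter than the calculated value. The forecast of 1.90 Å for C2-O9 is 0.18 Å longer than the calculated value.

How far has each bond come? A convention to fix here: bond orders are Wiberg bond orders in the IAO basis and charges are IAO charges. In the calculation, C1-C2 has covered 83% of the way to its product bond order at the transition state, and C2-O9 has covered 45% of the way to its product bond order. The blind forecast that C1-C2 would be further along than C2-O9 at the transition state holds: at the transition state, C1-C2 is further along than C2-O9. As for the sequence, along the path C1-C2 changes before C2-O9, and along the path C1-C2 changes before C7-O9. The other pair: C1-C7 has covered 57% of the way to its product bond order at the transition state, whereas C7-O9 has covered 39% of the way to its product bond order. Where the saddle lies overall: the four forming and breaking bonds have made 56% of their change in bond order on average, and the saddle point is central.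

Finally the energies; energies are given in electronic energy at B3LYP-D3(BJ)/def2-SVP in the gas phase, unless something else is named, and a barrier is counted from the minimum at the reactant end of the path. The step ends at a 43.5 kcal/mol reaction energy in electronic energy between the minima at the two ends of the path at B3LYP-D3(BJ)/def2-SVP in the gas phase. The calculation finds a barrier in electronic energy above the minimum at the reactant end of the path at B3LYP-D3(BJ)/def2-SVP in the gas phase that comes to 97.0 kcal/mol. Regarding the height of the climb, the blind forecast of 60.0 kcal/mol for the barrier in electronic energy above the minimum at the reactant end of the path at B3LYP-D3(BJ)/def2-SVP in the gas phase lies 37.0 kcal/mol under the calculated value.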